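B: How high is this step: `c12CC[CH2:3][C@H](C3=NCCN3)c2ccc(c1NS(=O)(=O)CC)O.[O:9][N:5]1C(=O)c2ccccc2C1=O>>c1cc(O)c(NS(=O)(CC)=O)c2CC[CH:3][C@H](C3=NCCN3)c21.O=C1[N:5](C(c2ccccc21)=O)[OH:9]`?

A: Begin with the structures. H3 leaves C3 and joins O9, so the C3-H3 bond breaks and the H3-O9 bond forms. Read left to right, the step is a hydrogen atom transfer to the phthalimide N-oxyl radical.

B: What stands around the reacting atoms?

A: C3 is a ring methylene in a six-membered carbon ring fused to a benzene ring. Its neighbour in that ring, a methine carbon, carries a five-membered ring with two nitrogens. The benzene ring bears a hydroxyl group and a sulfonamide group with an ethyl on sulfur. On the other partner, O9 sits on N5, and N5 stands between the two carbonyl groups of the phthalimide oxyl.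

B: Then the open questions. Where does H3 stand between C3 and O9 in the transition structure? And does N5-O9, drawn the same on both sides, change in length?

A: Take H3 now. The saddle point has H3-O9 at 1.22 Å and C3-H3 at 1.32 Å. Beside that, the reactant has a C3-H3 separation of 1.09 Å in the path's first minimum, and the product has an H3-O9 separation of 0.98 Å at the path's product end.

B: And the bond from N5 to O9?

A: Its three lengths are N5-O9 at 1.25 Å at the path's start, N5-O9 at 1.32 Å in the transition state and N5-O9 at 1.36 Å at the product end.

B: Now the cost. How high, then?

A: For the energies, gas-phase free energy (1 atm, 298 K, Grimme's treatment of low modes) is meant, measured from the complex of both partners. A neural network potential named OrbMol v2 supplied energies and structures. The potential was fitted to ωB97M-V/def2-TZVPD. A small network taught on like steps at the potential's target DFT level corrected each electronic energy. The calculation gives an activation barrier of 20.0 kcal/mol. One arrangement and conformer of the partners was followed, and a lower one is not ruled out.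

B: And where does the step finish?

A: It finishes with a 12.1 kcal/mol reaction energy from start to end of the path, the products staying together as one complex. The thermal terms were taken from the potential without the correction.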